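`Cl[C:8]([CH:6]=[CH2:5])=[CH2:9].O=C/[CH:4]=[CH:1]/C(F)(F)F`

What does swapping the chloro group on C1 for a trifluoromethyl group do to the barrier of this ring closure?

Begin with the groups on the reacting atoms, as drawn. The whole reaction of the trifluoromethyl member is `Cl[C:8]([CH:6]=[CH2:5])=[CH2:9].O=C/[CH:4]=[CH:1]/C(F)(F)F>>O=C[C@@H:4]1[CH2:5][CH:6]=[C:8](Cl)[CH2:9][C@H:1]1C(F)(F)F`. The diene is `[CH2:5]=[CH:6][C:8](=[CH2:9])Cl` in both reactions, with its chlorine on C8, and its two ends, C5 and C9, are methylene carbons. The dienophile is `O=C/[CH:4]=[CH:1]/C(F)(F)F` in the trifluoromethyl member and `O=C/[CH:4]=[CH:1]/Cl` in the chloro member. In each dienophile the aldehyde group sits on C4, and the group we vary sits directly on C1. Two bonds form, C5-C4 and C9-C1, and a six-membered ring results. C6-C8 rises to a double bond, while C5-C6, C8-C9 and C4-C1 each drop to a single bond. The varied group therefore sits on an atom that takes on a new bond.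

From these structures alone, what should the change do? The forecaster expected a chlorine on C1 to withdraw inductively and to give lone-pair density back into the double bond. It reasoned that a trifluoromethyl group on C1 would have no lone pair to donate and would withdraw strongly through the bonds. That should lower the empty orbital of the dienophile and sharpen its interaction with the filled orbital of the diene. The forecaster expected the trifluoromethyl member to have the lower barrier, and it guessed a size for the gap.

Unless something else is named, an energy here is an electronic energy at ωB97M-V/def2-TZVP on geometries from B3LYP-D3(BJ)/def2-SVP in the gas phase, and a barrier is counted from the separated molecules. The blind forecast that the trifluoromethyl member would have the lower barrier holds: the barrier in electronic energy above the separated molecules at ωB97M-V/def2-TZVP//B3LYP-D3(BJ)/def2-SVP in the gas phase for the trifluoromethyl member, 14.5 kcal/mol, is lower than that for the chloro member, 18.5 kcal/mol. On the size of the gap, the blind forecast of 2.0 kcal/mol for the gap by which the trifluoromethyl member would lie below the other, both barriers taken in electronic energy above the separated molecules at ωB97M-V/def2-TZVP//B3LYP-D3(BJ)/def2-SVP in the gas phase, came out 2.0 kcal/mol too small, which counts as a hit. Put as one figure, the barrier in electronic energy above the separated molecules at ωB97M-V/def2-TZVP//B3LYP-D3(BJ)/def2-SVP in the gas phase of the chloro member lies 4.0 kcal/mol above that of the trifluoromethyl member.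

Now look inside each transition state, where the reacting atoms form a ring of six atoms. The change stands on C1, and the forming bond that ends there is C9-C1. For this bond, C9-C1 at the transition state of the trifluoromethyl member, 2.13 Å, is longer than that bond at the transition state of the chloro member, 2.08 Å. The other forming bond is C5-C4, at the carbon that carries the aldehyde group. C5-C4 at the transition state of the trifluoromethyl member, 2.51 Å, is longer than C9-C1, 2.13 Å, and C5-C4 at the transition state of the chloro member, 2.51 Å, is longer than C9-C1, 2.08 Å.

How far has each bond come? By bond order is meant the Wiberg bond order in the IAO basis, at B3LYP-D3(BJ)/def2-SVP. At the transition state of the trifluoromethyl member, C9-C1 is further along than C5-C4, and C9-C1 is further along than C5-C4 at the transition state of the chloro member. Across the pair, the two members are about the same in the C5-C4 distance, the mean share of their change in bond order that the two forming bonds have made and the synchronicity, all at the transition state. As for where the saddle point sits on the path, the transition state is early in both members.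

Where does the step end? The reaction energy in electronic energy between the separate, relaxed molecules of the two sides at ωB97M-V/def2-TZVP//B3LYP-D3(BJ)/def2-SVP in the gas phase for the chloro member, -46.9 kcal/mol, is higher than that for the trifluoromethyl member, -50.6 kcal/mol.

For a second view of the two barriers, the barrier in electronic energy above the separated molecules at B3LYP-D3(BJ)/def2-SVP in the gas phase for the chloro member, 11.4 kcal/mol, is higher than that for the trifluoromethyl member, 6.8 kcal/mol.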